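Before any number, what does the drawing itself settle? The trifluoroacetyl reaction is `C[C:5](C)=[N+:1]=[N-:2].C[C:4](C)=[CH:7]C(=O)C(F)(F)F>>C[C:5]1(C)[N:1]=[N:2][C:4](C)(C)[CH:7]1C(=O)C(F)(F)F`, and the cyanomethyl reaction is `C[C:5](C)=[N+:1]=[N-:2].C[C:4](C)=[CH:7]CC#N>>C[C:5]1(C)[N:1]=[N:2][C:4](C)(C)[CH:7]1CC#N`. In both, C5 and C4 each carry two methyl groups, and C7 carries one hydrogen and the group that varies. C5-C7 forms and N2-C4 forms, and a ring of five atoms closes. The trifluoroacetyl member has its carbonyl carbon bonded straight to C7, with the trifluoromethyl group beyond it. The cyanomethyl member has a methylene between C7 and the cyano group. C7 gains a bond in the reaction, and the one change sits on that atom.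

What should such a change do? The forecaster reasoned that C5 would be a nucleophilic end of the dipole and that its reactivity should climb as the alkene partner grew electron-poorer. It thought the cyano group could act only as a weak inductive withdrawer, and it expected an ordinary alkene in the cyanomethyl member. The forecaster pictured the trifluoroacetyl carbonyl as conjugated with the double bond and as a very strong acceptor, which it mistakenly thought would leave C7 electron-deficient, whereas such a group makes the far carbon, C4, the electron-deficient one. The forecaster concluded that the trifluoroacetyl member would have the lower barrier, and it guessed a figure for the gap.

Energies are given in electronic energy at ωB97M-V/def2-TZVP//B3LYP-D3(BJ)/def2-SVP in the gas phase and a barrier is counted from the separated molecules, unless something else is named. The blind forecast that the trifluoroacetyl member would have the lower barrier holds: the barrier in electronic energy above the separated molecules at ωB97M-V/def2-TZVP//B3LYP-D3(BJ)/def2-SVP in the gas phase for the cyanomethyl member, 12.4 kcal/mol, is higher than that for the trifluoroacetyl member, 6.9 kcal/mol. On the width of the gap, the blind forecast of 9.0 kcal/mol for the gap by which the trifluoroacetyl member would lie below the other, both barriers taken in electronic energy above the separated molecules at ωB97M-V/def2-TZVP//B3LYP-D3(BJ)/def2-SVP in the gas phase, came out 3.5 kcal/mol too large. Stated from one member to the other, the barrier in electronic energy above the separated molecules at ωB97M-V/def2-TZVP//B3LYP-D3(BJ)/def2-SVP in the gas phase of the trifluoroacetyl member lies 5.5 kcal/mol below that of the cyanomethyl member.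

Next, how are the two transition states built? By bond order is meant the Wiberg bond order in the IAO basis, at B3LYP-D3(BJ)/def2-SVP. The varied group stands on C7. How far has C5-C7 come in each member? C5-C7 stands at 34% of its change in bond order at the transition state of the cyanomethyl member, and C5-C7 stands at 29% of its change in bond order at the transition state of the trifluoroacetyl member. And what of N2-C4, at the other end of the diazo unit? The share of its change in bond order that N2-C4 has made at the transition state of the trifluoroacetyl member, 43%, is larger than that at the transition state of the cyanomethyl member, 31%. At the transition state of the cyanomethyl member, C5-C7 and N2-C4 are about equally far along.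

How evenly do the two bonds change in each member? The synchronicity at the transition state of the cyanomethyl member, 0.96, is larger than that at the transition state of the trifluoroacetyl member, 0.80. Does the average over both bonds tell the members apart? The mean share of their change in bond order that the two forming bonds have made at the transition state of the cyanomethyl member, 32%, and that at the transition state of the trifluoroacetyl member, 36%, are about the same. The transition state is early in both members.

Where does each step end? The reaction energy in electronic energy between the separate, relaxed molecules of the two sides at ωB97M-V/def2-TZVP//B3LYP-D3(BJ)/def2-SVP in the gas phase for the cyanomethyl member, -43.9 kcal/mol, is lower than that for the trifluoroacetyl member, -38.9 kcal/mol. One more check on the energies remains, with the method used for the geometries. The barrier in electronic energy above the separated molecules at B3LYP-D3(BJ)/def2-SVP in the gas phase for the cyanomethyl member, 9.0 kcal/mol, is higher than that for the trifluoroacetyl member, 3.0 kcal/mol.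

Which forming bond's share goes along with the barrier in this pair?

In this pair the lower barrier in electronic energy above the separated molecules at ωB97M-V/def2-TZVP//B3LYP-D3(BJ)/def2-SVP in the gas phase goes with the larger share of its change in bond order that N2-C4 has made at the transition state.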